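I look at the drawing: `CC(C)Cc1cccc[c:9]1[N+:5]#[C-:8]>>CC(C)Cc1cccc[c:9]1[C:8]#[N:5]`. The molecule has a six-membered carbon ring. C9 is one of its atoms. C9 carries N5, and N5 is triply bonded to the terminal carbon C8. N5 bears the formal plus charge and C8 the formal minus charge. An isobutyl group sits on the ring atom next to C9. On the right side, C9 carries C8 and C8 is triply bonded to N5. The C9-C8 bond forms. The C9-N5 bond breaks.

As drawn, from left to right, this step is a rearrangement of an isocyanide to a nitrile.

What was expected from these structures alone? The forecaster pictured one concerted shift through a triangle of C9, N5 and C8. No intermediate should form on that route. The forecaster reasoned that the ring would hold C9-N5 slightly more firmly than a saturated alkyl group. It judged that the isobutyl group would neither help nor hinder much. The forecaster reasoned from these points to a barrier estimate. For the energy of the step, the product was expected to lie strongly below the reactant. The forecaster thought the dipolar bonding of the isocyanide less favorable than the neutral triple bond of the nitrile. It also reasoned that conjugation of the cyano group with the ring should add a little stabilization.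

Now I fix the terms of the count. Unless something else is named, an energy here is an electronic energy at ωB97M-V/def2-TZVP on geometries from B3LYP-D3(BJ)/def2-SVP in the gas phase, and a barrier is counted from the reactant at its lowest located minimum. I go to the saddle point. The calculation arrives at a barrier in electronic energy above the reactant at its lowest located minimum at ωB97M-V/def2-TZVP//B3LYP-D3(BJ)/def2-SVP in the gas phase that comes to 37.1 kcal/mol.

The blind forecast of 39.0 kcal/mol for the barrier in electronic energy above the reactant at its lowest located minimum at ωB97M-V/def2-TZVP//B3LYP-D3(BJ)/def2-SVP in the gas phase lies 1.9 kcal/mol over the calculated value and counts as a hit.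

Where does the count start? I take the end of the path itself as a second start. From there I have a barrier in electronic energy above the minimum at the reactant end of the path at ωB97M-V/def2-TZVP//B3LYP-D3(BJ)/def2-SVP in the gas phase that comes to 37.1 kcal/mol.

Next I keep the structures and change the method.

With the saddle point and the minima on both sides kept as optimised at B3LYP-D3(BJ)/def2-SVP, the barrier in electronic energy above the reactant at its lowest located minimum in the gas phase comes to 42.1 kcal/mol at B3LYP-D3(BJ)/def2-SVP, 38.1 kcal/mol at M06-2X/def2-TZVP, 41.1 kcal/mol at PBE0-D3(BJ)/def2-SVP, 42.1 kcal/mol at ωB97X-D/def2-SVP and 37.1 kcal/mol at ωB97M-V/def2-TZVP.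

I set two of these against the method that made the geometries. Going from B3LYP-D3(BJ)/def2-SVP to M06-2X/def2-TZVP//B3LYP-D3(BJ)/def2-SVP, in electronic energy in the gas phase, lowers the barrier, counted from the reactant at its lowest located minimum, by 4.0 kcal/mol. Now the second comparison. Going from B3LYP-D3(BJ)/def2-SVP to ωB97X-D/def2-SVP//B3LYP-D3(BJ)/def2-SVP, in electronic energy in the gas phase, moves the barrier, counted from the reactant at its lowest located minimum, by 0.0 kcal/mol, which counts as about the same.

That leaves the two ends of the step. Nitrile and isocyanide stand apart by a reaction energy of -19.8 kcal/mol in electronic energy between the separate, relaxed molecules of the two sides at ωB97M-V/def2-TZVP//B3LYP-D3(BJ)/def2-SVP in the gas phase.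

The blind forecast of -22.0 kcal/mol for the reaction energy in electronic energy between the separate, relaxed molecules of the two sides at ωB97M-V/def2-TZVP//B3LYP-D3(BJ)/def2-SVP in the gas phase lies 2.2 kcal/mol under the calculated value.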